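At the reactant end of the path, before any bond has started to change, stands one open-chain molecule, `CCC/[CH:4]=[CH:5]/[O:7][CH2:2]/[CH:3]=[CH:1]\C`. The other end of the path holds `CCC[C@@H:4]([C@H:1](C)[CH:3]=[CH2:2])[CH:5]=[O:7]`. The step drawn here, read from left to right, is a Claisen-type [3,3]-sigmatropic rearrangement of an allyl vinyl or allyl aryl ether, sulfide or amine.

What is the starting molecule? It is an ether with O7 between two carbon chains. On one side O7 is bonded to C5, and C5 is double-bonded to C4. On the other side O7 is bonded to C2, a methylene carbon; C2 is bonded to C3, and C3 is double-bonded to C1.

What do the reacting atoms carry? C4 bears a propyl group and one hydrogen. C1 bears a methyl group and one hydrogen. C5 and C3 each bear one hydrogen, and C2 bears two. O7 carries nothing beyond its two carbons. Across the C4-C5 double bond, the propyl group and O7 stand trans. Across the C3-C1 double bond, the methyl group and C2 stand cis.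

Which sigma bonds change? One bond forms and one breaks. C4-C1 forms, joining the two substituted alkene ends. O7-C2 breaks, removing the oxygen link between the two chains. The atoms remain in one molecule, now held by a carbon-carbon bond.

What happens to the remaining four bonds? C5-O7 rises to a double bond, and C4-C5 drops to a single bond. C2-C3 rises to a double bond, and C3-C1 drops to a single bond. Each original carbon-carbon double bond is therefore replaced by a new double bond at a different position.

What does the product carry? C5 and O7 now form an aldehyde group on C4. C4 bears this group, the propyl group, one hydrogen and C1. C1 bears the methyl group, one hydrogen, C4 and C3. C3 and C2 form a vinyl group with its methylene end at C2. C4 and C1 are neighbouring stereocentres as drawn, whereas the reactant as drawn has no stereocentre.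

What shape do the reacting atoms take between the two ends? At the saddle point, C1, C3, C2, O7, C5 and C4 form a ring of six atoms, and that ring is a boat.

How far a bond has come means the share that it has made of its change in Wiberg bond order between the path's two ends; energies are electronic, at B3LYP-D3(BJ)/def2-SVP, in the gas phase, counted from the minimum at the reactant end of the path. This step's barrier is 31.1 kcal/mol and its reaction energy -12.7 kcal/mol. The saddle point has C4-C1 at 2.49 Å (bond order 0.25) and O7-C2 at 2.02 Å (bond order 0.36). On the mean the two forming and breaking bonds have come 44% of their way at the saddle point; the 2,117 steps of its class computed alike show a median of 44%, eight of ten between 37% and 54%: this step lies inside that span. These steps split at their median reaction energy, -16.3 kcal/mol: the more downhill half has its saddle points at a median of 41%, the other half at 46%: in this class the bonds have come less far at the saddle points of the more downhill steps; this step is of the less downhill half. Three classes, computed alike and ordered by their median reaction energies, each with that median and, behind it, the median of how far the bonds have come at its saddle points: a retro-Diels-Alder loss of dinitrogen from the bicyclic adduct of an azine and an alkene, 196 steps: -35.2 kcal/mol, 39%; this step's class, 2,117 steps: -16.3 kcal/mol, 44%; a loss of dinitrogen from a 2,5-disubstituted tetrazole to a nitrile imine, 74 steps: +20.4 kcal/mol, 68%.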